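Which bonds change when this alcohol meets this aldehyde, and how far does the computed barrier of the step shift between two settings of the calculation?

As drawn, the reaction is `COC[CH2:9][OH:8].C1CC1[CH:1]=[O:7]>>COC[CH:9]=[O:8].C1CC1[CH2:1][OH:7]`. As drawn, from left to right, this step is an uncatalysed transfer of two hydrogens from an alcohol to a carbonyl group.

In the alcohol `COC[CH2:9][OH:8]`, C9 carries the hydroxyl group O8-H8, the hydrogen H9, a second hydrogen and a methylene group that bears a methoxy group. In the aldehyde `C1CC1[CH:1]=[O:7]`, C1 carries the carbonyl oxygen O7, one hydrogen and a cyclopropyl group, a ring of three carbons. Two bonds break, H9-C9 and O8-H8, and two bonds form, H9-C1 and H8-O7. H9 passes from C9 to C1, and H8 passes from O8 to O7. C9-O8 rises to a double bond, and C1-O7 drops to a single bond. The alcohol becomes the aldehyde `COC[CH:9]=[O:8]`, in which C9 bears one hydrogen. The aldehyde becomes the alcohol `[OH:7][CH2:1]C1CC1`, in which C1 bears two hydrogens and the hydroxyl group O7-H8.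

Each barrier stands above the separated molecules; a solvent model enters by single points alone, on the geometries optimised in the gas phase; barriers are told in electronic energy, at B3LYP-D3(BJ)/def2-SVP. The barrier of this step is 24.4 kcal/mol in the gas phase, 25.6 kcal/mol in a conductor-like polarizable continuum model of acetonitrile, a shift of +1.2 kcal/mol with the change of medium. Among the steps counted for the class, 249 in all, the shift of the barrier has +2.4 kcal/mol as its median and +1.7 kcal/mol to +3.0 kcal/mol as the span of eight in ten; this step is one of the counted; it lies below that span. For a further step that belongs to this class, to get the barrier in the conductor-like model of acetonitrile, add 2.4 kcal/mol to the one in the gas phase; the margin that goes with the estimate is 0.7 kcal/mol, the span's greatest distance from the median; such a margin leaves the continuum model's own error aside. For the step at hand, 24.4 kcal/mol plus 2.4 kcal/mol gives 26.8 kcal/mol; in the conductor-like model of acetonitrile the calculation finds 25.6 kcal/mol; the gap, 1.2 kcal/mol, lies outside the margin; the barrier in the gas phase, left as it is, lies just as far from the value computed in the conductor-like model of acetonitrile, 1.2 kcal/mol. On the same geometries the more reliable ωB97M-V/def2-TZVP gives this step a gas-phase barrier of 32.5 kcal/mol.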